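Let's start with what the forecaster had on the desk, and what it lacked. It could see the structures, the list of bonds that change, the level of theory and the medium; it had no number from the calculation, neither an energy nor a length. Here is the step it was shown: `CCC[C:2]1=[C:3](C)[C@@H:1]2CC[C@H:6]1[C:4]2=[O:5]>>CCC[C:2]1=[CH:6]CC[CH:1]=[C:3]1C.[C-:4]#[O+:5]`. As drawn, from left to right, this step is a cheletropic loss of carbon monoxide from a cyclic ketone to a diene.

Read the structure with me. C4 is the carbonyl carbon, and it forms a one-atom bridge between C1 and C6. Two further bridges join those same atoms: a saturated two-carbon chain, and the double bond between C2 and C3. C2 carries the propyl group and is bonded to C6; C3 carries the methyl group and is bonded to C1. What has to happen? C1-C4 and C6-C4 break, so C4 and O5 leave as carbon monoxide. C1-C3 rises to a double bond, C2-C6 rises to a double bond, C4-O5 rises to a triple bond, and C3-C2 drops to a single bond. The six-membered ring left behind is a diene.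

What would you forecast from that alone? The forecaster reasoned that both bonds to C4 should break in one concerted event. It expected the barrier to stay beneath what a plain homolytic cleavage of a carbon-carbon bond would demand. It thought the methyl and propyl groups similar enough that the two bonds should lengthen nearly in step. The forecaster argued that the propyl group on C2 should lend the developing double bond on the C6 side a touch of extra stabilization. It expected C6-C4 to run slightly ahead, which would leave C1-C4 a little the shorter of the two. The forecaster judged that the bond breaking still required should make the transition state central.

Now to the calculation, beginning with the geometry. The optimised reactant has C1-C4 measuring 1.54 Å at the reactant end of the path and C6-C4 measuring 1.54 Å. Go on to the transition state. On the methyl side you find C1-C4 measuring 2.08 Å at the transition state. The forecast of 2.12 Å for C1-C4 was 0.04 Å too long, which counts as a hit. On the propyl side the structure shows C6-C4 measuring 2.10 Å. The forecast of 2.18 Å for C6-C4 was 0.08 Å too long, which counts as a hit.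

How high is the climb to reach that structure? First the convention: unless something else is named, an energy here is an electronic energy at PBE0-D3(BJ)/def2-TZVP on geometries from B3LYP-D3(BJ)/def2-SVP in the gas phase, and a barrier is counted from the minimum at the reactant end of the path. The climb comes out as a 40.9 kcal/mol barrier in electronic energy above the minimum at the reactant end of the path at PBE0-D3(BJ)/def2-TZVP//B3LYP-D3(BJ)/def2-SVP in the gas phase. The blind forecast of 34.0 kcal/mol for the barrier in electronic energy above the minimum at the reactant end of the path at PBE0-D3(BJ)/def2-TZVP//B3LYP-D3(BJ)/def2-SVP in the gas phase was 6.9 kcal/mol too low.

What about the electrons? Here is the second convention: the bond orders are of Wiberg's kind, in the IAO basis and the charges are IAO charges, at B3LYP-D3(BJ)/def2-SVP. For the departing carbon, the calculation sets 0.40 e on C4 at the reactant end of the path beside 0.18 e on C4 at the transition state. The bridgehead C1 pairs -0.17 e on C1 at the reactant end of the path with -0.12 e on C1 at the transition state.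

Look next at the bonds themselves. The two breaking bonds stand at a C1-C4 bond order of 0.41 and a C6-C4 bond order of 0.40. Inside the ring you read a C1-C3 bond order of 1.36, a C2-C6 bond order of 1.37 and a C3-C2 bond order of 1.35. The departing carbonyl group has a C4-O5 bond order of 2.20. And how far has the breaking come? The two breaking bonds have made 56% of their change in bond order on average. Along the path C6-C4 and C1-C4 change together, with a synchronicity of 0.99 at the transition state.

Where, then, does the transition state sit on the path? The blind forecast that the transition state would be central holds: the transition state is central.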